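The forecaster thought first of the step run backwards. Read that way, the forecaster reasoned that a carbene carbon would push itself into a carbon-hydrogen bond with only a small climb of its own.

What do the structures themselves say? In `O=CN[CH:2](O)[CH2:7][NH2:9]` the carbon C2 carries a hydroxyl group and the formamide nitrogen, and its neighbour C7 carries the amino nitrogen N9 and the hydrogen H7. In the step C2-C7 breaks, C7-H7 breaks and C2-H7 forms. The fragments are `[NH2+:9]=[CH-:7]` and `O=CN[CH2:2]O`. The three reacting atoms C2, C7 and H7 make a ring of three at the transition state.

How high should the barrier be? The forecaster reasoned that two bonds would be given up and only one won back. It reasoned that the amino lone pair should steady the departing carbon, and that the nitrogen and oxygen on C2 should help the carbon that receives H7. The forecaster concluded that the cost of the fragmentation would set the barrier, and that the transition state should lie just above the separated fragments.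

Where on the path should the transition state lie? The forecaster argued that an easy reverse insertion would have its transition state close to the fragments, so that the forward one should come late. It expected the carbon-carbon bond to be largely gone there. It expected the hydrogen to be past the middle of its transfer, so that H7 should stand closer to C2 than to C7.

What has to be known first is the geometry. At the start the calculation gives C2-C7 measuring 1.54 Å at the reactant end of the path and C7-H7 measuring 1.11 Å. At the saddle point it gives C2-H7 at 1.49 Å and C7-H7 at 1.21 Å and C2-C7 at 2.40 Å at the transition state. On the two distances to the hydrogen, C7-H7 at the transition state, 1.21 Å, is shorter than C2-H7, 1.49 Å. The saddle point has a single imaginary frequency of 979i cm-1, and within that mode C2-H7 makes up 80% of the stretching of the three forming and breaking bonds in the imaginary mode.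

Distances alone do not tell how far the bonding has changed. For that, the charges are IAO charges and the bond orders are of Wiberg's kind, in the IAO basis, at B3LYP-D3(BJ)/def2-SVP. By the calculation, C2-C7 has made 57% of its change in bond order at the transition state, while C2-H7 has made 30% of its change in bond order. The same count for the other bond to hydrogen is that C7-H7 has made 30% of its change in bond order. Over all of them, on average the three forming and breaking bonds stand at 39% of their change in bond order. The calculation also gives a bond order of 1.40 for C7-N9. As for the course of the path, the path has a single stage.

Now the question of height can be put. Here energies are given in electronic energy at ωB97M-V/def2-TZVP//B3LYP-D3(BJ)/def2-SVP in the gas phase, unless something else is named, and a barrier is counted from the minimum at the reactant end of the path. The calculation gives an 84.7 kcal/mol barrier in electronic energy above the minimum at the reactant end of the path at ωB97M-V/def2-TZVP//B3LYP-D3(BJ)/def2-SVP in the gas phase. For the whole step it gives a reaction energy of 43.8 kcal/mol in electronic energy between the minima at the two ends of the path at ωB97M-V/def2-TZVP//B3LYP-D3(BJ)/def2-SVP in the gas phase. At this level, and counted from the minimum at the product end, the reverse climb is higher than the forecaster guessed when it put the transition state just above the fragments.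

That leaves the guesses, one at a time. On the height: the blind forecast of 78.0 kcal/mol for the barrier in electronic energy above the minimum at the reactant end of the path at ωB97M-V/def2-TZVP//B3LYP-D3(BJ)/def2-SVP in the gas phase came out 6.7 kcal/mol too low. On the place of the saddle point: the blind forecast that the transition state would be late does not hold: this is an early transition state. On the forming bond: the blind forecast of 1.30 Å for C2-H7 at the transition state came out 0.19 Å too short. On the breaking bond to hydrogen: the forecast of 1.42 Å for C7-H7 came out 0.21 Å too long.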